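`[N-:1]=[N+:2]=[O:9].C1CC1[CH:3]=[CH2:6]>>C1CC1[C@@H:3]1[N:1]=[N:2][O:9][CH2:6]1`

`[N-:1]=[N+:2]=[O:9].COC[CH:3]=[CH2:6]>>COC[C@H:3]1[N:1]=[N:2][O:9][CH2:6]1`

One class holds both reactions shown: taken from left to right as drawn, either one is a 1,3-dipolar cycloaddition of nitrous oxide to an alkene.

The single change between the two structures is the group on C3: a cyclopropyl group in the cyclopropyl member, a methoxymethyl group in the methoxymethyl member. On the left-hand side of each reaction stand two separate molecules: nitrous oxide, a chain of N1, N2 and O9, and an alkene with its double bond between C3 and C6. On the right-hand side stands one molecule, built on a ring of five atoms in the sequence C3, N1, N2, O9, C6. The right-hand side of both reactions has two new bonds, O9-C6 and N1-C3. C6-C3 drops to a single bond, O9-N2 drops to a single bond, and the formal charges on N1 and N2 are gone. In either member the group stands directly on C3, an atom whose bonds change: on the left-hand side on the alkene carbon, on the right-hand side on the ring carbon bonded to N1 and C6. In the methoxymethyl member, a methylene carbon separates the ether oxygen from C3.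

Either member's reaction energy is a difference between the separate, relaxed molecules of the two sides: right-hand side less left-hand side; a difference of 1.0 kcal/mol or less is too close to call; above that, the lower reaction energy is the more negative or less positive one; the four numbers rest on the structures optimised at B3LYP-D3(BJ)/def2-SVP; neither the kind of energy nor the medium changes: each number is an electronic reaction energy in the gas phase. At B3LYP/def2-SVP the reaction energy of the cyclopropyl member is -2.3 kcal/mol and that of the methoxymethyl member -5.0 kcal/mol, so that the methoxymethyl member lies 2.7 kcal/mol lower. The cyclopropyl member's reaction energy at B3LYP-D3(BJ)/def2-SVP amounts to -6.8 kcal/mol, the methoxymethyl member's to -8.9 kcal/mol; the methoxymethyl member's reaction energy is the lower of the two, by 2.1 kcal/mol. On paper, the methoxymethyl member's reaction forwards and the cyclopropyl member's backwards add up to an exchange, whose energy is the methoxymethyl member's reaction energy less the cyclopropyl member's. The shifts from B3LYP/def2-SVP to B3LYP-D3(BJ)/def2-SVP are -4.5 kcal/mol (the cyclopropyl member) and -3.9 kcal/mol (the methoxymethyl member): the difference goes from -2.7 kcal/mol to -2.1 kcal/mol, a change of 0.6 kcal/mol. Within the class (107 counted pairs from 124 reactions), this change of level shifts a reaction energy by 5.0 kcal/mol and the difference within a pair by 0.5 kcal/mol, median sizes; in eight pairs out of ten the difference changes by at most 0.8 kcal/mol; a lower member is named at B3LYP/def2-SVP in 79 pairs; at B3LYP-D3(BJ)/def2-SVP that member stays lower in 71, gives way in none, and the call is too close in 8; that count includes this pair. On a further pair from this class, carry the difference at B3LYP/def2-SVP over unchanged; eight times out of ten the difference at B3LYP-D3(BJ)/def2-SVP lies within 0.8 kcal/mol of that; in 71 of the 79 ranked pairs the lower member stays the same; the 0.5 kcal/mol of a difference compares with 5.0 kcal/mol for a reaction energy on its own: at least double; whether either level is right in itself, these counts do not say. Carried over unchanged, this pair's difference would be off by 0.6 kcal/mol, within the 0.8 kcal/mol allowed; the methoxymethyl member stays the lower member, at B3LYP/def2-SVP and at B3LYP-D3(BJ)/def2-SVP.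

How often such an estimate holds was counted on some computed cases of the class; for further cases it may hold less often.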